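`CC[C:6]#[N+:4][O-:3].O=C1C=CC(=O)[CH:5]=[C:7]1Cl`

Read the two drawn molecules before anything else. One is a short chain: an ethyl group on C6, then N4, then O3, with a formal positive charge on N4 and a formal negative charge on O3. The other is a six-membered ring with two carbonyl groups facing each other across it. C5 carries a hydrogen, C7 carries the chlorine, and each of the two has a carbonyl carbon as its ring neighbour. To fix the names, partner A is `CC[C:6]#[N+:4][O-:3]`, which bears O3, N4 and C6, and partner B is `O=C1C=CC(=O)[C:7](Cl)=[CH:5]1`, which bears C5 and C7.

The product `CC[C:6]1=[N:4][O:3][C@:7]2(Cl)C(=O)C=CC(=O)[C@H:5]12` tells what has to happen. C6-C5 forms and O3-C7 forms, so a new ring is fused onto the old one. C5-C7 drops to a single bond, and C6-N4 drops from a triple bond to a double bond.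

What would one expect from the drawings alone? The forecaster reasoned that the two carbonyl groups leave the ring double bond short of electrons, so that the chain should attack through its carbon end, probably mistaking that for the nucleophilic end, which in a nitrile oxide like this one is the oxygen. It thought that C5 would be the more open and more electrophilic site. It argued that the chlorine shields C7 and should feed some electron density into the double bond. C7 would also become a fully substituted carbon, and the forecaster expected this to resist a close approach. From this it guessed an uneven closure, with the carbon-carbon contact tighter than the carbon-oxygen one. For the climb the forecaster reasoned that the polarity match it had assumed should help, while the loss of conjugation and the change at C7 would cost something, and that the stabilisation of the complex would have to be paid back.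

Now the saddle point, where the reacting atoms form a ring of five atoms. The optimised structure has 2.09 Å for C6-C5 and 2.31 Å for O3-C7 at the transition state. On the carbon-carbon contact, the forecast of 2.15 Å for C6-C5 is 0.06 Å longer than the calculated value and counts as a hit. The forecast of 2.40 Å for O3-C7 is 0.09 Å longer than the calculated value and counts as a hit.

How far has each bond come? A word on the measures: the bond orders are of Wiberg's kind, in the IAO basis and the charges are IAO charges, at B3LYP-D3(BJ)/def2-SVP. By these, C6-C5 has covered 36% of the way to its product bond order at the transition state, and O3-C7 has covered 21% of the way to its product bond order. Followed from end to end, along the path O3-C7 lags behind C6-C5. As to which bond is further on, the blind forecast that C6-C5 would be further along than O3-C7 at the transition state holds: C6-C5 is further along than O3-C7 at the transition state.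

How high is the climb? The convention is this: barriers are counted from the complex of the two partners; unless something else is named they are given in electronic energy, in the gas phase, at ωB97X-D/def2-TZVP//B3LYP-D3(BJ)/def2-SVP. The calculation finds a 17.8 kcal/mol barrier in electronic energy above the complex of the two partners at ωB97X-D/def2-TZVP//B3LYP-D3(BJ)/def2-SVP in the gas phase. Regarding that height, the blind forecast of 13.0 kcal/mol for the barrier in electronic energy above the complex of the two partners at ωB97X-D/def2-TZVP//B3LYP-D3(BJ)/def2-SVP in the gas phase lies 4.8 kcal/mol under the calculated value.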